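Student: In this cycloaddition, how can I follow the ring as it closes, and where on the way does the energy reach its top?

Start with what the drawn structures tell you. One partner is `CC(=O)[C:7]#[N+:5][O-:3]`. Its reacting carbon C7 carries an acetyl group on one side and is joined by a triple bond to N5 on the other; N5 bears a formal positive charge, and the terminal oxygen O3 bears a formal negative charge. The other partner is `C[Se][CH:1]=[CH2:8]`. Here C1 is the alkene carbon that holds the methylselanyl group, and C8 is the unsubstituted methylene end. The product is `C[Se][C@@H:1]1[C:7](C(C)=O)=[N:5][O:3][CH2:8]1`, a ring of five atoms in which the selenium substituent and the acetyl group sit on neighbouring carbons.

Now compare the two sides. Two bonds form: C7-C1 forms between the two substituted carbons, and O3-C8 forms between the oxygen and the methylene end. Within the partners, C7-N5 drops to a double bond and C1-C8 drops to a single bond. At the transition state the reacting atoms C1, C7, N5, O3 and C8 form a ring of five atoms.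

That leaves several things open which the drawings alone cannot tell. Where along the path does the transition state lie? How long are the two new contacts there, and what bond orders do they have? How high is the barrier?

Two conventions are needed to walk the path. For the energies, energies are given in electronic energy at B3LYP-D3(BJ)/def2-SVP in the gas phase, unless something else is named, and a barrier is counted from the complex of the two partners. For the bonding, bond orders are Wiberg bond orders in the IAO basis and charges are IAO charges.

Begin at the reactant end of the stretch and look at the two gaps that have to close, the one between the two carbons and the one between oxygen and the methylene carbon. In the calculation, 2% into the stretch of the path in which the bonds change, the electronic energy at B3LYP-D3(BJ)/def2-SVP in the gas phase stands at 9.5 kcal/mol above the complex of the two partners; C7-C1 is 2.51 Å long (bond order 0.06), O3-C8 is 2.69 Å long (0.05).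

The next thing to look for is the top of the energy profile, with the same two distances and the same two bond orders beside it. On its position, the transition state comes at 30% of the stretch of the path in which the bonds change. At that place, 30% into the stretch of the path in which the bonds change, the electronic energy at B3LYP-D3(BJ)/def2-SVP in the gas phase stands at 14.8 kcal/mol above the complex of the two partners; C7-C1 is 2.17 Å long (bond order 0.30), O3-C8 is 2.44 Å long (0.20). As a verdict on the position, judged by how far the bond changes have come, the transition state is early.

You may also ask whether anything interrupts the path between the two ends, such as an intermediate. On this point, the path runs in one stage.

If you want one marker for each new bond, take the place where its change reaches the midpoint. For the carbon-carbon contact, C7-C1 is half changed at 43% of the stretch of the path in which the bonds change. For the oxygen-carbon contact, O3-C8 is half changed at 54% of that stretch.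

That leaves your question about the height. The computed path has a 14.8 kcal/mol barrier in electronic energy above the complex of the two partners at B3LYP-D3(BJ)/def2-SVP in the gas phase. A single-point energy on the same geometries yields a 17.4 kcal/mol barrier in electronic energy above the complex of the two partners at ωB97M-V/def2-TZVP//B3LYP-D3(BJ)/def2-SVP in the gas phase.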